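`O=[N+]([O-])c1ccc(-c2cnc[c:6]([N:7]=[N+:1]=[N-:2])[n:9]2)cc1`

The bond to be made is N9-N2, and the drawn step shows where it lies: `O=[N+]([O-])c1ccc(-c2cnc[c:6]([N:7]=[N+:1]=[N-:2])[n:9]2)cc1>>O=[N+]([O-])c1ccc(-c2cnc[c:6]3[n:7][n:1][n:2][n:9]23)cc1`. No bond is drawn as broken. On the left, C6 carries the azide chain of N7, N1 and N2, with N2 at the free end. N9 is the ring nitrogen bonded to C6, in a six-membered ring that holds two nitrogens and bears the nitrophenyl group on the carbon next to N9. Closing N9-N2 ties the free end of the chain back onto that ring, and a new five-membered ring of C6, N7, N1, N2 and N9 appears, fused to the old one. C6-N7 gains double-bond character on the way to the right-hand side. The step drawn here, read from left to right, is an azide-tetrazole ring closure.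

The saddle point and the minima on both sides were optimised at B3LYP-D3(BJ)/def2-SVP in the gas phase, and each other level here is a single point on those structures. How high is the barrier to this closure at the level of the geometry? What do the other levels give on the same structures? Where does the product lie against the reactant at each level? And how far apart are the barriers? Unless something else is named, barriers are counted from the reactant at its lowest located minimum and given in electronic energy, in the gas phase, at B3LYP-D3(BJ)/def2-SVP.

For the closure of N9-N2, the level of the geometry itself gives a barrier that comes to 22.2 kcal/mol above the reactant at its lowest located minimum, in electronic energy at B3LYP-D3(BJ)/def2-SVP in the gas phase. The first single point, taken on the same saddle point and minima, brings a barrier that comes to 19.7 kcal/mol above the reactant at its lowest located minimum, in electronic energy at B3LYP/6-31G(d)//B3LYP-D3(BJ)/def2-SVP in the gas phase. The second single point, on that same set of structures, returns a barrier that comes to 22.9 kcal/mol above the reactant at its lowest located minimum, in electronic energy at ωB97X-D/def2-TZVP//B3LYP-D3(BJ)/def2-SVP in the gas phase.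

Now the product, with its new five-membered ring, against the reactant with its open azide chain. The level of the geometry itself gives a reaction energy of 5.3 kcal/mol between the reactant and the product, each at its lowest located minimum, in electronic energy at B3LYP-D3(BJ)/def2-SVP in the gas phase. The first single point, taken on the same minima, brings a reaction energy of 2.5 kcal/mol between the reactant and the product, each at its lowest located minimum, in electronic energy at B3LYP/6-31G(d)//B3LYP-D3(BJ)/def2-SVP in the gas phase. The second single point returns a reaction energy of 0.6 kcal/mol between the reactant and the product, each at its lowest located minimum, in electronic energy at ωB97X-D/def2-TZVP//B3LYP-D3(BJ)/def2-SVP in the gas phase.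

What remains is the gap between each single point and the level of the geometry, for the barrier alone. With B3LYP-D3(BJ)/def2-SVP as the reference, B3LYP/6-31G(d)//B3LYP-D3(BJ)/def2-SVP gives a barrier, counted from the reactant at its lowest located minimum, that is 2.5 kcal/mol lower, in electronic energy in the gas phase. Turning to the second single point, with B3LYP-D3(BJ)/def2-SVP as the reference, ωB97X-D/def2-TZVP//B3LYP-D3(BJ)/def2-SVP moves the barrier, counted from the reactant at its lowest located minimum, by no more than 0.7 kcal/mol, in electronic energy in the gas phase: the two values count as about the same.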